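The bonds that have to be made and broken carry their atom labels in `Cl[C:1]#[CH:6].C1CO[BH:3]O1>>Cl/[CH:1]=[CH:6]/[B:3]1OCCO1`. The step drawn here, read from left to right, is a hydroboration of an alkyne by a free monomeric borane, boron and hydrogen adding to one side over four centres. The alkyne is chloroethyne: C1 bears the chlorine atom, C6 bears one hydrogen, and C6-C1 is drawn as a triple bond. The borane is a five-membered ring of B3, two oxygen atoms and two methylene carbons, with H3 as the one further substituent on B3. Two bonds form, C6-B3 and C1-H3, and one breaks, B3-H3. In the product C6-C1 is drawn as a double bond; C1 now bears chlorine and the former H3, C6 bears its hydrogen and the boron ring, and chlorine and boron stand trans across that double bond. Geometries from B3LYP-D3(BJ)/def2-SVP; on them electronic energies in the gas phase, barriers from the separated molecules. Between M06-2X/def2-TZVP and ωB97M-V/def2-TZVP this step's barrier moves by -0.9 kcal/mol: from 36.2 kcal/mol to 35.3 kcal/mol. Computed alike, 126 steps of its class show a median move of -0.7 kcal/mol; eight of ten are found in the span from -1.6 kcal/mol to -0.2 kcal/mol: this step lies inside that span. The allowance is larger than the size of the class's median move, -0.7 kcal/mol, and carries more weight; for a next step computed alike expect the barrier at ωB97M-V/def2-TZVP within 0.9 kcal/mol of its barrier at M06-2X/def2-TZVP plus the class's median: among the steps counted the allowance covered eight of ten or more. The bare distance between this step's two barriers is 0.9 kcal/mol; the sum with the median is 35.5 kcal/mol, 0.2 kcal/mol the distance left: within the allowance. The 126 steps counted include this step.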